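Which bonds have to be made and broken, and between which labelled atoms, in `O=[S:4]1(=O)[CH2:5][CH:3]=[CH:7][C@@H:8]1Cc1ccccc1>>O=[S:4]=O.c1ccc(C/[CH:8]=[CH:7]\[CH:3]=[CH2:5])cc1`?

The step drawn here, read from left to right, is a cheletropic loss of sulfur dioxide from a 3-sulfolene to a diene.

Two bonds break, C5-S4 and C8-S4, and both of them belong to the sulfur S4. On the left stands one molecule, a five-membered ring built from S4, C5, C3, C7 and C8, with a carbon-carbon double bond between C3 and C7 and two oxygens doubly bonded to S4. On the right stand two molecules. One is sulfur dioxide, which is S4 with those two oxygens and no carbon. The other is an open chain of four carbons, C5, C3, C7 and C8, with a benzyl group at its C8 end. No pair of atoms is joined on the right that was unjoined on the left, so the drawing shows no new sigma bond. The new double bonds lie within the chain: C5-C3 rises to a double bond and C7-C8 rises to a double bond, while C3-C7 drops to a single bond. C5 is a methylene carbon on the left and the methylene end of the diene on the right. C8 carries the benzyl group and one hydrogen; it is a stereocentre on the left and a doubly bonded carbon on the right. The C7-C8 double bond is drawn cis: the benzyl group and C3 stand on one side of it.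

Throughout this class one molecule becomes two; for both reaction energies the reactant side's energy is taken off the product side's: a difference between the separate, relaxed molecules of the two sides; geometries, harmonic frequencies and energies are all computed at B3LYP-D3(BJ)/def2-SVP in the gas phase; free energies are for ideal gases at 298.15 K, each species at 1 atm. The electronic reaction energy of this step, 10.3 kcal/mol, becomes -7.3 kcal/mol in free energy: the correction amounts to -17.6 kcal/mol. By itself the entropy term is -15.3 kcal/mol: each of the two products has translation and rotation of its own, where the one reactant had a single share; zero-point energy and thermal enthalpy make up the other -2.3 kcal/mol of the correction. Over all 8,144 computed steps in which one molecule becomes two, whatever their class, none larger than 24 non-hydrogen atoms, the median correction is -15.1 kcal/mol, four in five from -17.1 kcal/mol to -13.3 kcal/mol; for a similar step of a class not counted here: take 15.1 kcal/mol off its electronic reaction energy; margin 2.0 kcal/mol. The margin is too narrow for some kinds of splitting, though, which take off about 18 kcal/mol. Within the class, over 493 counted steps, the correction has its median at -16.5 kcal/mol; -17.4 kcal/mol to -15.9 kcal/mol holds four of five; the step told here stands under that range. To estimate the reaction energy in free energy of a further step of this class, take 16.5 kcal/mol off its electronic reaction energy and allow 0.9 kcal/mol, as far as that range reaches from the median; neither margin says how accurate a reaction energy is at this level: each measures the spread of the correction. This step by the coarser rule: -4.8 kcal/mol, against -7.3 kcal/mol from the calculation, a gap of 2.5 kcal/mol, outside that rule's margin of 2.0 kcal/mol. The class's rule yields 10.3 kcal/mol less 16.5 kcal/mol, that is -6.2 kcal/mol, and leaves 1.1 kcal/mol to the computed -7.3 kcal/mol: outside the class's margin of 0.9 kcal/mol; here the class's rule comes nearer. This step's electronic reaction energy is better taken from ωB97M-V/def2-TZVP, which on the same geometries gives +17.9 kcal/mol.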